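`C[C:5]1=[C:1](F)[CH2:3][S:6](=O)(=O)[CH2:7]1>>C[C:5]([C:1](F)=[CH2:3])=[CH2:7].O=[S:6]=O`

`CC(C)[C:1]1=[C:5](C)[CH2:7][S:6](=O)(=O)[CH2:3]1>>CC(C)[C:1]([C:5](C)=[CH2:7])=[CH2:3].O=[S:6]=O`

The pair shown is made of two reactions of a single class: from left to right as drawn, a cheletropic loss of sulfur dioxide from a 3-sulfolene to a diene each time.

One group separates the two reactions: the fluoro member carries a fluorine atom on C1, and the isopropyl member carries an isopropyl group there. On the left-hand side of each reaction stands one molecule, a five-membered ring made of C1, C3, S6, C7 and C5, with a methyl group on C5 and two oxygen atoms on the sulfur atom S6. On the right-hand side stand two molecules: an open-chain diene and sulfur dioxide, which holds S6 and its two oxygen atoms. The ring is gone. C3-S6 and C7-S6 break. C3-C1 rises to a double bond, and so does C5-C7, while C1-C5 drops to a single bond. The right-hand side therefore has two double bonds, C3-C1 and C5-C7, that the left-hand side lacks. On both sides the changed group sits directly on C1, an atom whose bonds change. In the ring, C1 is joined to C3 and C5; in the diene, it is an inner carbon, with C3 as a methylene end.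

Right-hand side less left-hand side, taken between the separate, relaxed molecules of the two sides: that is either member's reaction energy; structures are not part of the comparison: reactants and products are those optimised at B3LYP-D3(BJ)/def2-SVP for both levels; two reaction energies within 1.0 kcal/mol of each other are too close to call; otherwise the more negative one is named as the lower; neither the kind of energy nor the medium changes: each number is an electronic reaction energy in the gas phase.

At B3LYP-D3(BJ)/def2-SVP the fluoro member shows a reaction energy of 5.1 kcal/mol, the isopropyl member one of 12.6 kcal/mol; the two differ by 7.5 kcal/mol, with the fluoro member the lower.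

The reaction energies at ωB97M-V/def2-TZVP are 15.1 kcal/mol (the fluoro member) and 21.1 kcal/mol (the isopropyl member), so that the fluoro member lies 6.0 kcal/mol lower.

The difference, the isopropyl member's reaction energy less the fluoro member's, is itself a reaction energy: that of a formal exchange, the isopropyl member's reaction run forwards and the fluoro member's run backwards.

The fluoro member's reaction energy shifts by +10.0 kcal/mol between B3LYP-D3(BJ)/def2-SVP and ωB97M-V/def2-TZVP; the isopropyl member's shifts by +8.5 kcal/mol; the difference reads +7.5 kcal/mol at B3LYP-D3(BJ)/def2-SVP and +6.0 kcal/mol at ωB97M-V/def2-TZVP and so changes by 1.5 kcal/mol.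

For 397 pairs from 293 reactions of the class, by size, reaction energies shift by 9.1 kcal/mol in the median and differences change by 0.7 kcal/mol; eight in ten differences change by no more than 1.5 kcal/mol; for the 300 pairs that can be ranked at B3LYP-D3(BJ)/def2-SVP, the ranking at ωB97M-V/def2-TZVP is the same in 269, reversed in none and too close to call in 31; this pair was itself counted.

Given a further pair from this class, the difference at B3LYP-D3(BJ)/def2-SVP serves as the estimate at ωB97M-V/def2-TZVP, to within 1.5 kcal/mol eight times out of ten; in 269 of the 300 ranked pairs the lower member stays the same; single reaction energies are shifted at least twice as much, 9.1 kcal/mol against 0.7 kcal/mol in the median; the 1.5 kcal/mol reflects how the differences scatter, not how accurate either level is.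

The rule, applied to this pair, misses by 1.5 kcal/mol, within the 1.5 kcal/mol allowed; at B3LYP-D3(BJ)/def2-SVP as at ωB97M-V/def2-TZVP, the lower reaction energy belongs to the fluoro member.

How often such an estimate holds was counted on some computed cases of the class; for further cases it may hold less often.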